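`Cl[C:7]#[N+:5][O-:8].COC(=O)[C:6](C(F)F)=[O:3]`

Look at the two reacting carbons and what they carry. C7 bears a chlorine atom and is drawn with a triple bond to N5, and N5 is bonded to O8; N5 has a formal positive charge and O8 a formal negative one. C6 is a carbonyl carbon with a double bond to O3, and it carries a difluoromethyl group and a methyl ester group. Written out, the reaction is `Cl[C:7]#[N+:5][O-:8].COC(=O)[C:6](C(F)F)=[O:3]>>COC(=O)[C@@:6]1(C(F)F)[O:8][N:5]=[C:7](Cl)[O:3]1`.

As drawn, from left to right, this step is a 1,3-dipolar cycloaddition of a nitrile oxide to a carbonyl group. The drawn product has a ring of five atoms: C6, O8, N5, C7 and O3. Two bonds form, C7-O3 and O8-C6. The double bond O3-C6 drops to a single bond. C7-N5 is drawn triple on the left and double on the right, and O8-N5 is drawn single on both sides. C7 keeps its chlorine atom, and C6 keeps the ester group and the difluoromethyl group. The formal charges on N5 and O8 are gone from the drawing of the product.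

Energies and bond orders enter from here on. The setting, unless another is named: electronic energy, B3LYP-D3(BJ)/def2-SVP, the gas phase, with a barrier measured from the complex of the two partners. Charges are IAO charges and bond orders are Wiberg bond orders in the IAO basis.

Take the pairs C7 and O3, O8 and C6. Where do they stand near the start of the stretch in which the bonds change? At 3% of the stretch of the path in which the bonds change, the electronic energy at B3LYP-D3(BJ)/def2-SVP in the gas phase is 5.0 kcal/mol above the complex of the two partners, with C7-O3 at 2.37 Å (bond order 0.05), O8-C6 at 2.39 Å (0.09).

The transition state comes next, with the same four atoms in view. Where does it lie? The transition state lies at 36% of the stretch of the path in which the bonds change. And what do C7-O3 and O8-C6 show there? At 36% of the stretch of the path in which the bonds change, the electronic energy at B3LYP-D3(BJ)/def2-SVP in the gas phase is 9.7 kcal/mol above the complex of the two partners, with C7-O3 at 2.00 Å (bond order 0.27), O8-C6 at 2.14 Å (0.27).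

How high does the saddle point stand above the complex of the two partners? The calculation gives a 9.7 kcal/mol barrier above the complex of the two partners, in electronic energy at B3LYP-D3(BJ)/def2-SVP in the gas phase, and beside it stands a 10.7 kcal/mol barrier above the complex of the two partners, in electronic energy at ωB97M-V/def2-TZVP//B3LYP-D3(BJ)/def2-SVP in the gas phase.

How far have C7-O3 and O8-C6 come in bond order at the saddle point? The two forming bonds have made 26% of their change in bond order at the transition state, on average: by that measure (under 40% early, over 60% late) it is early; where it lies on the way, in per cent of the stretch, is another measure. The path has a single stage.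

C7 and O3 are the pair to watch again, with O8 and C6 beside them. What do these bonds show at the close of the stretch? At 100% of the stretch of the path in which the bonds change, the electronic energy at B3LYP-D3(BJ)/def2-SVP in the gas phase is 27.0 kcal/mol below the complex of the two partners, with C7-O3 at 1.39 Å (bond order 1.00), O8-C6 at 1.52 Å (0.87). The path goes on beyond the point at 100% of that stretch: the energy there is still 6.3 kcal/mol above the minimum at the product end of the path. The computed step has a reaction energy of -33.3 kcal/mol between the minima at the two ends of the path, in electronic energy at B3LYP-D3(BJ)/def2-SVP in the gas phase. B3LYP-D3(BJ)/def2-SVP puts this step's reaction energy too high: on the same geometries ωB97M-V/def2-TZVP gives -42.8 kcal/mol.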